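`O=[C:3]1[CH:9]=[CH:5][C@:1]1(F)c1ccncc1`

C1 carries a fluorine atom and a pyridine ring, attached through the carbon opposite the ring nitrogen. Its neighbour C3 carries the carbonyl oxygen, while C9 and C5 carry one hydrogen each. The reaction as drawn is `O=[C:3]1[CH:9]=[CH:5][C@:1]1(F)c1ccncc1>>O=[C:3]=[CH:9]/[CH:5]=[C:1](\F)c1ccncc1`. The reactant is a four-membered ring of carbon atoms, and the product is an open chain.

Which bonds have to change? Read across the arrow, C3-C1 breaks, C3-C9 rises to a double bond, C5-C1 rises to a double bond, and C9-C5 drops to a single bond. As drawn, from left to right, this step is an electrocyclic ring opening of a cyclobutenone to a vinylketene.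

How high is the saddle point of this step before any vibration is counted? What follows is electronic energy at ωB97M-V/def2-TZVP on geometries from B3LYP-D3(BJ)/def2-SVP in the gas phase wherever nothing else is named, with each barrier counted from the reactant at its lowest located minimum. The step faces a barrier in electronic energy above the reactant at its lowest located minimum at ωB97M-V/def2-TZVP//B3LYP-D3(BJ)/def2-SVP in the gas phase that comes to 32.8 kcal/mol.

What happens once the vibrations contribute their zero-point energy? The step then faces a barrier in electronic energy with zero-point energy above the reactant at its lowest located minimum at ωB97M-V/def2-TZVP//B3LYP-D3(BJ)/def2-SVP in the gas phase that comes to 31.1 kcal/mol. Going from electronic energy to electronic energy with zero-point energy at B3LYP-D3(BJ)/def2-SVP in the gas phase lowers the barrier, counted from the reactant at its lowest located minimum, by 1.7 kcal/mol.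

And what is the height when it is counted as enthalpy? The calculation arrives at a barrier in enthalpy above the reactant at its lowest located minimum at ωB97M-V/def2-TZVP//B3LYP-D3(BJ)/def2-SVP in the gas phase that comes to 31.1 kcal/mol.

What does free energy give, with every vibration treated as harmonic? Here the reactant faces a barrier in free energy (harmonic, 1 atm) above the reactant at its lowest located minimum at ωB97M-V/def2-TZVP//B3LYP-D3(BJ)/def2-SVP in the gas phase that comes to 31.2 kcal/mol.

How are the soft vibrations to be handled instead? The treatment of low modes after Grimme places each vibration's entropy between that of a harmonic oscillator and that of a free rotor, the softer the vibration, the closer to the rotor, while zero-point energy and enthalpy stay harmonic. With this treatment, the step has a barrier in free energy (low modes after Grimme, 1 atm) above the reactant at its lowest located minimum at ωB97M-V/def2-TZVP//B3LYP-D3(BJ)/def2-SVP in the gas phase that comes to 31.1 kcal/mol.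

What remains is the standard state: what does its change do to each free energy? With harmonic modes, the step has a barrier in free energy (harmonic, 1 M) above the reactant at its lowest located minimum at ωB97M-V/def2-TZVP//B3LYP-D3(BJ)/def2-SVP in the gas phase that comes to 31.2 kcal/mol. With low modes after Grimme, the calculation yields a barrier in free energy (low modes after Grimme, 1 M) above the reactant at its lowest located minimum at ωB97M-V/def2-TZVP//B3LYP-D3(BJ)/def2-SVP in the gas phase that comes to 31.1 kcal/mol.

Where does the step lead, once the open chain is reached? The step has a reaction energy in electronic energy between the minima at the two ends of the path at B3LYP-D3(BJ)/def2-SVP in the gas phase that comes to -13.9 kcal/mol. The calculation finds a reaction energy in electronic energy between the minima at the two ends of the path at ωB97M-V/def2-TZVP//B3LYP-D3(BJ)/def2-SVP in the gas phase that comes to -7.7 kcal/mol.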